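One bond to make and one to break, and the drawing `C[C:2]#[C:9][CH2:4][N@@+:7](C)(c1cccnc1)[O-:8]>>C[C:2](=[C:9]=[CH2:4])[O:8][N:7](C)c1cccnc1` names them: C2-O8 forms and C4-N7 breaks.

The step drawn here, read from left to right, is a [2,3] shift of propargylamine N-oxides to O-allenyl hydroxylamines.

Start with the left side. N7 carries a methyl group, a pyridine ring, O8 and the methylene carbon C4; it bears the formal plus charge, and O8 bears the formal minus. C4 is joined to C9, and C9 is triply bonded to C2, which holds a methyl group. On the right, O8 is bonded to C2, N7 has lost C4, and C2, C9 and C4 make up an allene with a methylene end at C4. As drawn, C2-C9 goes from triple to double and C9-C4 from single to double.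

O8 and C2 share no bond in the reactant. How close has the oxygen come by the saddle point? How much of C4-N7 is gone by then? Which of the two bonds has moved further along?

The saddle point has C2-O8 at 2.63 Å and C4-N7 at 1.99 Å at the transition state. For scale, the molecule starts with a C4-N7 distance of 1.54 Å at the reactant end of the path and ends with a C2-O8 distance of 1.39 Å at the product end of the path.

By bond order is meant the Wiberg bond order in the IAO basis, by charge the IAO charge, at B3LYP-D3(BJ)/def2-SVP. In those terms, the saddle point shows a bond order of 0.10 for C2-O8 at the transition state and a bond order of 0.47 for C4-N7. C2-O8 stands at 10% of its change in bond order, and C4-N7 stands at 46% of its change in bond order. C4-N7 is further along than C2-O8 at the transition state. The carbon chain is on the move as well, with a bond order of 2.58 for C2-C9 at the transition state and a bond order of 1.27 for C9-C4.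

Where does this point lie between reactant and product? The saddle point is early, and the two forming and breaking bonds have made 28% of their change in bond order on average at the transition state.

Does O8 keep the charge it starts with? The oxygen goes in with a charge of -0.69 e on O8 at the reactant end of the path, and the calculation then has a charge of -0.54 e on O8 at the transition state. C4, the carbon that N7 is leaving, goes in with a charge of -0.16 e on C4 at the reactant end of the path and then has a charge of -0.25 e on C4 at the transition state.

How high is the climb to this point, and how much does the answer depend on the method? Here the level is ωB97M-V/def2-TZVP//B3LYP-D3(BJ)/def2-SVP in the gas phase, energies are told in electronic energy and a barrier is measured from the minimum at the reactant end of the path, save where something else is named. With the saddle point and the minima on both sides kept as optimised at B3LYP-D3(BJ)/def2-SVP, the barrier in electronic energy above the minimum at the reactant end of the path in the gas phase comes to 9.6 kcal/mol at B3LYP-D3(BJ)/def2-SVP, 13.9 kcal/mol at PBE0-D3(BJ)/def2-TZVP, 17.0 kcal/mol at ωB97X-D/6-311+G(d,p), 16.9 kcal/mol at ωB97X-D/def2-TZVP and 18.4 kcal/mol at ωB97M-V/def2-TZVP.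

And where does the step end? The path closes with a -18.7 kcal/mol reaction energy between the minima at the two ends of the path, in electronic energy at ωB97M-V/def2-TZVP//B3LYP-D3(BJ)/def2-SVP in the gas phase.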